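`C=CC[N+:4](=[CH2:5])[O-:7].C1CC1[CH:9]=[CH2:6]`

Two bonds have to be made in this cycloaddition, C5-C6 and O7-C9, and none has to be broken outright. The partners are `C=CC[N+:4](=[CH2:5])[O-:7]` and `C1CC1[CH:9]=[CH2:6]`, and the product is `C=CC[N:4]1[CH2:5][CH2:6][C@H:9](C2CC2)[O:7]1`. In the first partner, N4 carries a formal positive charge and an allyl group, is doubly bonded to the methylene carbon C5, and is singly bonded to O7, which carries the formal negative charge. In the second partner, a cyclopropyl group stands on C9, and C9 is doubly bonded to the terminal methylene carbon C6.

As drawn, C5-C6 forms between the two methylene carbons, and O7-C9 forms between the oxygen and the carbon that bears the cyclopropyl group. C5-N4 drops to a single bond, and C6-C9 drops to a single bond as well. The formal charges on N4 and O7 are gone in the product. The product contains a ring of five atoms, made up of N4, C5, C6, C9 and O7, with the cyclopropyl ring and the allyl group left as they were. At the transition state the reacting atoms form a ring of five atoms, and the arrangement treated here is the exo one.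

Several questions remain open once the structures have been read. How many stages does the path have? Where on it does the transition state lie, and how high? How long are the two new bonds at that point, and how do they stand later on, toward the product end?

Two conventions are needed for what comes next. On the energies: unless something else is named, an energy here is an electronic energy at B3LYP-D3(BJ)/def2-SVP in the gas phase, and a barrier is counted from the complex of the two partners. On the bonding: the bond orders are of Wiberg's kind, in the IAO basis.

Regarding the overall form of the path, the path has a single stage. The top of the profile is the natural place to inspect the two contacts between the partners, since both their lengths and their bond orders are available there. In the computed path, 46% into the stretch of the path in which the bonds change, the electronic energy at B3LYP-D3(BJ)/def2-SVP in the gas phase stands at 14.2 kcal/mol above the complex of the two partners; C5-C6 is 2.14 Å long (bond order 0.41), O7-C9 is 2.22 Å long (0.29). As to the character of this saddle point, judged by how far the bond changes have come, the transition state is early.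

Each of the new bonds can also be located by the point at which its change reaches the midway mark. By that criterion, C5-C6 is half changed at 51% of the stretch of the path in which the bonds change, and O7-C9 is half changed at 61% of that stretch.

What remains to be looked at is the product side of the profile, where the same two distances and the energy relative to the starting complex can be read again. There, 75% into the stretch of the path in which the bonds change, the electronic energy at B3LYP-D3(BJ)/def2-SVP in the gas phase stands at 0.1 kcal/mol below the complex of the two partners; C5-C6 is 1.71 Å long (bond order 0.86), O7-C9 is 1.95 Å long (0.62).

The height of the climb is the last question. The geometry's own level yields a barrier in electronic energy above the complex of the two partners at B3LYP-D3(BJ)/def2-SVP in the gas phase that comes to 14.2 kcal/mol. Single-point energies on the same structures give a barrier in electronic energy above the complex of the two partners at ωB97M-V/def2-TZVP//B3LYP-D3(BJ)/def2-SVP in the gas phase that comes to 16.7 kcal/mol.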